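`Brc1ccc([C@@H:8]([O:1][CH:4]=[CH2:7])[CH:3]=[CH2:9])cc1>>Brc1ccc(/[CH:8]=[CH:3]\[CH2:9][CH2:7][CH:4]=[O:1])cc1`

`c1cc([C@@H:8]([O:1][CH:4]=[CH2:7])[CH:3]=[CH2:9])ccn1>>c1cc(/[CH:8]=[CH:3]\[CH2:9][CH2:7][CH:4]=[O:1])ccn1`

The pair shown is made of two reactions of a single class: from left to right as drawn, a Claisen-type [3,3]-sigmatropic rearrangement of an allyl vinyl or allyl aryl ether, sulfide or amine each time.

In the 4-bromophenyl member and the 4-pyridyl member alike, the same chain of six labelled atoms carries the change: C7, C4, O1, C8, C3 and C9, joined in that sequence on the left-hand side. There, each reaction has an ether: O1 links C8 to a vinyl group made of C4 and its terminal methylene carbon C7, and C8 also bears a second vinyl group, made of C3 and C9, and an aromatic ring. On the right-hand side stands an open-chain aldehyde: C4 is the carbonyl carbon, C7 and C9 are methylene carbons, and C3 and C8 are the two carbons of an alkene at the other end of the chain. The right-hand side has the new bond C7-C9, and O1-C8 is gone. C4-O1 rises to a double bond and C8-C3 rises to a double bond; C7-C4 drops to a single bond and C3-C9 drops to a single bond. The one group changed is the aromatic ring, the 4-bromophenyl group in one member and the 4-pyridyl group in the other. On each side it sits directly on C8, an atom whose bonds change. The two rings differ at the position para to C8: a carbon bearing bromine in the 4-bromophenyl member, a ring nitrogen in the 4-pyridyl member.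

The same structures, those optimised in the gas phase, are used in both media; what is compared throughout is the electronic reaction energy at B3LYP-D3(BJ)/def2-SVP; for both members the reaction energy is taken between the reactant and the product, each at its lowest located minimum, right-hand side less left-hand side; lower means further towards the negative; at 1.0 kcal/mol or less apart, two reaction energies are too close to call.

The 4-bromophenyl member's reaction energy in the gas phase amounts to -20.1 kcal/mol, the 4-pyridyl member's to -18.9 kcal/mol; the 4-bromophenyl member's reaction energy is the lower of the two, by 1.2 kcal/mol.

Taken in a conductor-like polarizable continuum model of toluene, the reaction energy is -20.8 kcal/mol in the 4-bromophenyl member's case and -20.0 kcal/mol in the 4-pyridyl member's: too close to call, the difference being 0.8 kcal/mol.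

Subtracting the 4-bromophenyl member's reaction energy from the 4-pyridyl member's gives the energy of a formal exchange: the 4-pyridyl member's reaction forwards, the 4-bromophenyl member's backwards.

As the medium changes, the 4-bromophenyl member's reaction energy shifts by -0.7 kcal/mol, the 4-pyridyl member's by -1.1 kcal/mol; the difference between the two changes by 0.4 kcal/mol, from +1.2 kcal/mol to +0.8 kcal/mol.

For 1,477 pairs from 1,515 reactions of the class, by size, reaction energies shift by 0.6 kcal/mol in the median and differences change by 0.3 kcal/mol; eight in ten differences change by no more than 0.6 kcal/mol; ranking is possible in the gas phase for 1,083 pairs: in the conductor-like model of toluene the ranking comes out the same in 1,015, opposite in none, too close to call in 68; this pair was itself counted.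

Given a further pair from this class, the difference in the conductor-like model of toluene can be put equal to the one in the gas phase, a rule that is off by 0.6 kcal/mol or less eight times out of ten; of the 1,083 ranked pairs the ranking survives in 1,015; for a single reaction energy the median shift is 0.6 kcal/mol, two times the difference's 0.3 kcal/mol or more; the accuracy of the continuum model is not what these counts test.

The rule, applied to this pair, misses by 0.4 kcal/mol, within the 0.6 kcal/mol allowed; the ranking that can be given in the gas phase, with the 4-bromophenyl member lower, is too close to call in the conductor-like model of toluene.

How often such an estimate holds was counted on some computed cases of the class; for further cases it may hold less often.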